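Student: How high is the barrier for closing this diamine into a five-membered ring while ethane splits off, and how near could somebody get to it from the drawings alone?

Let us begin with what the forecaster could see, and what not. It had the drawn structures, the four bonds that change, the method and the medium. It had no number from the calculation. The step is `CC(C)(C[NH2:8])N[CH2:5][CH2:9]C>>CC1(C)C[NH:8][CH2:5]N1.C[CH3:9]`. In the reactant `CC(C)(C[NH2:8])N[CH2:5][CH2:9]C`, N8 is the nitrogen of the primary amine group and carries H8. C5 is the methylene carbon of the propyl chain that is bonded to the secondary amine nitrogen, and C9 is the next carbon of that chain. On the product side stand the ring `CC1(C)C[NH:8][CH2:5]N1` and ethane, `C[CH3:9]`. Setting the two sides next to each other, C5-C9 breaks and N8-H8 breaks, while C5-N8 forms and C9-H8 forms. C5-N8 is the bond that closes the five-membered ring with its two nitrogen atoms. The reacting atoms N8, H8, C9 and C5 make a ring of four atoms at the transition state.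

Now the reasoning from the drawings. The forecaster reasoned that an exchange among four centres that has to cleave a saturated carbon-carbon bond should be intrinsically difficult. It thought that this bond would be strong and unpolarised, and that the hydrogen would find no unsaturation on the carbon that has to accept it. The small ring of reacting atoms was expected to force a poor alignment of the orbitals. The forecaster argued that the lone pair of the secondary amine nitrogen next to C5 could stabilise positive character building on that carbon, and that this help would not remove the penalty of the tight ring. From this the forecaster concluded that the barrier should be very large for a thermal step. For the geometry, the forecaster pictured the carbon-carbon bond as clearly stretched toward cleavage, and it expected the new bond from carbon to hydrogen to be still forming. The forecaster assumed that breaking and making would both be about equally advanced and that the overall energy change would be near zero, so it expected a central transition state.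

Then the calculation, geometry before energy. The saddle point shows lengths of 1.32 Å for C9-H8 and 2.75 Å for C5-N8 and 1.42 Å for N8-H8 and 2.57 Å for C5-C9 at the transition state. To judge how much of each bond is there we need bond orders: the bond orders are of Wiberg's kind, in the IAO basis and the charges are IAO charges, at B3LYP-D3(BJ)/def2-SVP on the data set's geometries. For the bond being cleaved and the one replacing it on C5, the calculation gives a C5-C9 bond order of 0.18 at the transition state and a C5-N8 bond order of 0.18. The hydrogen sits between its two partners with an N8-H8 bond order of 0.38 and a C9-H8 bond order of 0.53. On how much of its change each heavy-atom bond has made: C5-C9 has made 81% of its change in bond order, and C5-N8 has made 24% of its change in bond order. On the two bonds to H8: at the transition state, N8-H8 and C9-H8 are about equally far along. Across all four, on average the four forming and breaking bonds stand at 55% of their change in bond order at the transition state.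

For the energies a convention is needed: energies are given in electronic energy at B3LYP-D3/TZVP in the gas phase, unless something else is named, and a barrier is counted from the reactant as the data set optimised it on its own. The RGD1 data set gives the energies, at B3LYP-D3/TZVP; ours, on the set's geometries, are the bond orders and charges, at B3LYP-D3(BJ)/def2-SVP; the set assigned the saddle point to this reaction with a trained classifier, and it reports no path followed from it at a DFT level. The calculation gives an 87.1 kcal/mol barrier in electronic energy at B3LYP-D3/TZVP in the gas phase (above the reactant as the data set optimised it on its own). Between the two sides it gives a reaction energy of 9.3 kcal/mol in electronic energy at B3LYP-D3/TZVP in the gas phase (between the molecules of the two sides, each as the data set optimised it on its own). For the way back, from ring and ethane, it gives a reverse barrier of 77.8 kcal/mol in electronic energy at B3LYP-D3/TZVP in the gas phase (above the separate products, each as the data set optimised it on its own).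

That leaves the verdicts, item by item. On the height of the barrier: the blind forecast of 72.0 kcal/mol for the barrier in electronic energy at B3LYP-D3/TZVP in the gas phase (above the reactant as the data set optimised it on its own) came out 15.1 kcal/mol too low. On the bond from carbon to hydrogen: the blind forecast of 1.45 Å for C9-H8 at the transition state came out 0.13 Å too long, which counts as a hit. On the carbon-carbon bond: the forecast of 2.15 Å for C5-C9 came out 0.42 Å too short. On the position of the saddle point: the blind forecast that the transition state would be central holds: this is a central transition state.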